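In `CC(C)[C:1]#[N+:4][O-:3]` the carbon C1 carries an isopropyl group and is joined through N4 to O3, which bears the formal negative charge. In `C/[CH:9]=[CH:7]/[N+](=O)[O-]` the alkene carbon C7 carries the nitro group and its neighbour C9 a methyl group, the two groups standing trans across the double bond. The product `CC(C)[C:1]1=[N:4][O:3][C@H:9](C)[C@H:7]1[N+](=O)[O-]` is a ring of five atoms. C1-C7 forms and O3-C9 forms in the same step. C1-N4 drops to a double bond, and C7-C9 drops to a single bond. At the saddle point the reacting atoms form a ring of five atoms.

From the structures alone, the forecaster reasoned that the nitrile oxide is a reactive dipole and that the nitro group activates the alkene. The isopropyl and methyl groups were expected to add only a small cost. The barrier should therefore be low for a cycloaddition. For the reaction energy, the forecaster argued that two pi bonds are traded for two sigma bonds in an unstrained ring. It reasoned that the loss of the dipole's charge separation would help, while the lost conjugation between nitro group and alkene would cost a little. A strongly favourable reaction energy was expected.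

A convention is needed before any energy is quoted: the level is ωB97M-V/def2-TZVP//B3LYP-D3(BJ)/def2-SVP in the gas phase and the energies are given in electronic energy, unless something else is named; a barrier is counted from the separated molecules. The calculation finds a barrier of 8.7 kcal/mol in electronic energy above the separated molecules at ωB97M-V/def2-TZVP//B3LYP-D3(BJ)/def2-SVP in the gas phase. On the height of the saddle point, the blind forecast of 12.0 kcal/mol for the barrier in electronic energy above the separated molecules at ωB97M-V/def2-TZVP//B3LYP-D3(BJ)/def2-SVP in the gas phase lies 3.3 kcal/mol over the calculated value. For the ring closure as a whole the computed result is a reaction energy of -47.9 kcal/mol in electronic energy between the separate, relaxed molecules of the two sides at ωB97M-V/def2-TZVP//B3LYP-D3(BJ)/def2-SVP in the gas phase. The blind forecast of -45.0 kcal/mol for the reaction energy in electronic energy between the separate, relaxed molecules of the two sides at ωB97M-V/def2-TZVP//B3LYP-D3(BJ)/def2-SVP in the gas phase lies 2.9 kcal/mol over the calculated value.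

The same saddle point carries other values when only the level is changed: on the geometries optimised at B3LYP-D3(BJ)/def2-SVP, the saddle point's and those of the minima on both sides, the barrier in electronic energy above the separated molecules in the gas phase comes to 3.9 kcal/mol at B3LYP-D3(BJ)/def2-SVP, 11.4 kcal/mol at B3LYP/6-31G(d), 8.3 kcal/mol at B3LYP-D3(BJ)/def2-TZVP, 11.6 kcal/mol at M06-2X/def2-TZVP and 8.7 kcal/mol at ωB97M-V/def2-TZVP. Against the geometry's own level, going from B3LYP-D3(BJ)/def2-SVP to B3LYP-D3(BJ)/def2-TZVP//B3LYP-D3(BJ)/def2-SVP, in electronic energy in the gas phase, raises the barrier, counted from the separated molecules, by 4.4 kcal/mol. With the next level in turn, going from B3LYP-D3(BJ)/def2-SVP to B3LYP/6-31G(d)//B3LYP-D3(BJ)/def2-SVP, in electronic energy in the gas phase, raises the barrier, counted from the separated molecules, by 7.5 kcal/mol. Finally, going from B3LYP-D3(BJ)/def2-SVP to M06-2X/def2-TZVP//B3LYP-D3(BJ)/def2-SVP, in electronic energy in the gas phase, raises the barrier, counted from the separated molecules, by 7.7 kcal/mol.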